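`F[C:1]1=[CH:7][CH2:9][N:6]=[N:5][C@H:2]1c1ccccc1`

Let's start by walking round the ring, atom by atom. C2 carries a hydrogen and the phenyl group and is bonded to N5. Its neighbour C1 carries the fluorine and is doubly bonded to C7. C7 carries one hydrogen and is bonded to C9, a methylene carbon, and C9 is bonded to N6. N6 and N5 are joined by a double bond, and that closes a ring of six atoms.

What tells the two carbon-nitrogen bonds apart? One ends at C2, which bears the phenyl group and stands next to the fluorine-bearing C1. The other ends at C9, which bears two hydrogens and stands next to C7.

Now here is the whole change as drawn: `F[C:1]1=[CH:7][CH2:9][N:6]=[N:5][C@H:2]1c1ccccc1>>F/[C:1]([CH:7]=[CH2:9])=[CH:2]/c1ccccc1.[N:6]#[N:5]`.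

What do you see leaving? The two nitrogens go as a dinitrogen molecule, and an open chain of four carbons remains, with the fluorine on C1 and the phenyl group on C2. Which bonds must change to get there? Two bonds break, C9-N6 and C2-N5. N5-N6 rises to a triple bond, and that is the dinitrogen. On the carbon side, C1-C2 rises to a double bond, C9-C7 rises to a double bond, and C7-C1 drops to a single bond. Count them, and you find that every one of the six ring bonds changes. You can draw the whole change with three curved arrows round the ring. The two new double bonds belong to the diene, and C7-C1 is the single bond that joins them.

So how high is the barrier for this ring to come apart?

Energies are electronic, at B3LYP-D3(BJ)/def2-SVP; the barrier is counted from the minimum at the reactant end of the path; each number in a solvent rests on single points at the gas-phase geometries and is set against the gas phase; 0.5 kcal/mol or less counts as about the same.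

For this loss of dinitrogen, the calculation finds a barrier of 8.2 kcal/mol in the gas phase.

For acetonitrile, the conductor-like model raises the barrier by 2.0 kcal/mol; SMD raises it by 2.6 kcal/mol.

For toluene, the conductor-like model raises the barrier by 1.1 kcal/mol; SMD raises it by 1.3 kcal/mol.

In the conductor-like model the barrier comes out 0.9 kcal/mol higher in acetonitrile than in toluene.

Charges are IAO charges.

The labelled atoms are the carbons C1, C2, C7 and C9 and the nitrogens N5 and N6, and at them C9-N6 and C2-N5 break, N5-N6 rises to a triple bond, C1-C2 and C9-C7 rise to double bonds, and C7-C1 drops to a single bond.

At the transition state the labelled atoms bear about as much charge, signs aside, as at the reactant end of the path.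

In every 100 steps computed alike whose labelled atoms bear about as much charge, signs aside, at the transition state, acetonitrile in the conductor-like model lowers the barrier in 51, raises it in 16 and leaves it about the same in 33: this step belongs to the 16 with the higher barrier; in SMD acetonitrile raises this step's barrier.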